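Begin at the reactant end of the path, with every bond as drawn in `CC[C@@H:2](CC(=O)OC)[C:4](=O)[N:9]=[N+:7]=[N-:3]`. C2 is a stereocentre carrying a hydrogen, an ethyl group, a methylene group that leads to the methyl ester, and C4. C4 is a carbonyl carbon, and its other neighbour is N9, the nitrogen that opens the azide chain N9, N7, N3. N7 bears the formal plus charge and N3 the formal minus charge. The reaction as drawn is `CC[C@@H:2](CC(=O)OC)[C:4](=O)[N:9]=[N+:7]=[N-:3]>>CC[C@@H:2](CC(=O)OC)[N:9]=[C:4]=O.[N:7]#[N:3]`. As drawn, from left to right, this step is a Curtius rearrangement.

What must change can be read off the two sides. C2-C4 breaks and C2-N9 forms, so C2 trades a carbon neighbour for a nitrogen neighbour. N9-N7 breaks, and N7 and N3 leave as `N#N`. C4-N9 rises to a double bond, and C4 ends between N9 and its oxygen in `CC[C@@H](CC(=O)OC)N=C=O`. Two bonds break and one forms.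

The drawing settles that much and stops there. A sceptic wants three more things from it. Where on the path does the transition state lie? How high is it? Do the bonds change together or one after the other? Each of these needs a calculated number, and the structures alone leave all three open.

The terms have to be fixed before any number can count. The level is B3LYP-D3(BJ)/def2-SVP in the gas phase and the energies are given in electronic energy, unless something else is named; a barrier is counted from the minimum at the reactant end of the path. Bond orders are Wiberg bond orders in the IAO basis. Positions on the path are counted within the stretch in which the bonds change, and that stretch is only part of the whole path.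

Take the location of the saddle point. The transition state comes at 23% of the stretch of the path in which the bonds change. Is a place on the path enough to call it early or late? The bonds themselves have to be consulted. Judged by how far the bond changes have come, the transition state is early.

What has to be known next is the height of that saddle point. For the climb the calculation gives a barrier in electronic energy above the minimum at the reactant end of the path at B3LYP-D3(BJ)/def2-SVP in the gas phase that comes to 34.2 kcal/mol. Beside it stands a barrier in electronic energy above the minimum at the reactant end of the path at ωB97M-V/def2-TZVP//B3LYP-D3(BJ)/def2-SVP in the gas phase that comes to 26.0 kcal/mol.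

A height alone leaves the atoms unplaced. Three bonds need looking at: the C2-N9 contact that has to form, and C2-C4 and N9-N7 that have to break. 24% into the stretch of the path in which the bonds change, the electronic energy at B3LYP-D3(BJ)/def2-SVP in the gas phase stands at 34.1 kcal/mol above the minimum at the reactant end of the path; C2-N9 is 2.18 Å long (bond order 0.16), C2-C4 is 1.60 Å long (0.75), N9-N7 is 1.81 Å long (0.45).

One stop on the path is a single snapshot, and a careful reader asks for the sequence. Does one of these bonds go out in front, or do all three move as one? For N9-N7 the calculation has an answer: along the path N9-N7 changes before C2-N9, and along the path N9-N7 changes before C2-C4.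

One question remains for the closing part of the stretch. How much of the old bonding survives there, and how firmly is N9 attached to C2? Look at the same three bonds again. 98% into the stretch of the path in which the bonds change, the electronic energy at B3LYP-D3(BJ)/def2-SVP in the gas phase stands at 26.3 kcal/mol below the minimum at the reactant end of the path; C2-N9 is 1.51 Å long (bond order 0.87), C2-C4 is 2.13 Å long (0.06), N9-N7 is 2.76 Å long (0.01). The point at 98% of that stretch is not the path's end: its energy stands 20.5 kcal/mol above the minimum at the product end of the path. The step has a reaction energy in electronic energy between the minima at the two ends of the path at B3LYP-D3(BJ)/def2-SVP in the gas phase that comes to -46.8 kcal/mol. With the geometries unchanged, a better level, ωB97M-V/def2-TZVP, gives this step a reaction energy of -54.7 kcal/mol.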